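A: The bonds that change are drawn in `COC(OC)[C@@H:5]1[CH:6]=[CH:9][O:7]1>>COC(OC)/[CH:5]=[CH:6]\[CH:9]=[O:7]`. O7-C5 breaks, and no new bond forms. O7-C9 rises to a double bond, C6-C5 rises to a double bond, and C9-C6 drops to a single bond.

B: How do you class that?

A: The step drawn here, read from left to right, is a four-electron ring opening of a 2H-oxete.

B: What sits on the reacting atoms?

A: The reactant `COC(OC)[C@@H:5]1[CH:6]=[CH:9][O:7]1` has a four-membered ring of three carbons and one oxygen. C5 bears one hydrogen and a carbon with two methoxy groups. C6 and C9 each bear one hydrogen. C5 is the stereocentre of the reactant, and the product `COC(/C=C\C=O)OC` has no stereocentre.

B: That leaves the questions open. How far apart are O7 and C5 at the top of the path, and how much of the breaking bond is left there? Do the other three bonds keep pace with it?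

A: Start with the distance. The optimised structures have an O7-C5 distance of 1.47 Å at the reactant end of the path and an O7-C5 distance of 2.00 Å at the transition state.

B: And in terms of bonding?

A: One convention for that: charges are IAO charges and bond orders are Wiberg bond orders in the IAO basis, at B3LYP-D3(BJ)/def2-SVP. The breaking bond shows a bond order of 0.51 for O7-C5 at the transition state, and O7-C5 has covered 49% of the way to its product bond order.

B: Now the three bonds that change order.

A: The same structure has a bond order of 1.40 for O7-C9, a bond order of 1.29 for C6-C5 and a bond order of 1.48 for C9-C6.

B: Where between reactant and product does this structure lie, and how many stages does the path have?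

A: This is a central transition state, and the path runs in one stage.

B: Is it a genuine saddle point?

A: The frequency calculation gives it a single imaginary frequency of 773i cm-1.

B: Does charge collect on one end of the breaking bond as the two atoms part?

A: Take the oxygen end: the calculation has O7 with a charge of -0.37 e at the reactant end of the path and O7 with a charge of -0.42 e at the transition state. The carbon end shows C5 with a charge of 0.09 e at the reactant end of the path and C5 with a charge of 0.08 e at the transition state.

B: Then the energies. What convention do we use?

A: Here the level is ωB97M-V/def2-TZVP//B3LYP-D3(BJ)/def2-SVP in the gas phase and the energies are given in electronic energy, unless something else is named; a barrier is counted from the reactant at its lowest located minimum.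

B: How high is the climb?

A: The step has a barrier in electronic energy above the reactant at its lowest located minimum at ωB97M-V/def2-TZVP//B3LYP-D3(BJ)/def2-SVP in the gas phase that comes to 32.8 kcal/mol.

B: And where does it end?

A: The step ends with a -22.6 kcal/mol reaction energy in electronic energy between the separate, relaxed molecules of the two sides at ωB97M-V/def2-TZVP//B3LYP-D3(BJ)/def2-SVP in the gas phase.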